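`CC[N+:4](=[CH2:7])[O-:9].CO/[CH:3]=[CH:2]/C>>CC[N:4]1[CH2:7][C@@H:2](C)[C@H:3](OC)[O:9]1`

`CC[N+:4](=[CH2:7])[O-:9].C/[CH:2]=[CH:3]/C>>CC[N:4]1[CH2:7][C@@H:2](C)[C@H:3](C)[O:9]1`

Each of the two reactions drawn here, read from left to right, is a 1,3-dipolar cycloaddition of a nitrone to an alkene.

The single change between the two structures is the group on C3 of the alkene: the methoxy member has a methoxy group there, joined through its oxygen, and the methyl member has a methyl group. Everything else is drawn alike. Both start from the same nitrone, with a methylene end, C7, double-bonded to N4. N4 carries an ethyl group and a formal positive charge, and O9, attached to N4, carries the formal negative charge. The partner is a trans alkene with its double bond between C2 and C3, and C2 bears a methyl group. In the methoxy member this partner is an enol ether; in the methyl member it is butene. Two bonds form, C7-C2 and O9-C3, and C7-N4 and C2-C3 each drop to a single bond. The varied group therefore stands directly on a reacting atom, at one end of a new bond. Each product is an uncharged isoxazolidine, a saturated ring of five atoms running O9, N4, C7, C2, C3 and back to O9. In the methoxy product, C3 holds two oxygens.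

A barrier means, for both members, the height above the separated molecules; the energies at both levels rest on the geometries optimised at B3LYP-D3(BJ)/def2-SVP; the numbers compared are electronic energies in the gas phase; two barriers that lie 1.0 kcal/mol or less apart count as too close to call.

At M06-2X/def2-TZVP, the methoxy member has a barrier of 13.1 kcal/mol and the methyl member one of 14.7 kcal/mol: the methoxy member has the lower one, by 1.6 kcal/mol.

At ωB97M-V/def2-TZVP one finds a barrier of 11.9 kcal/mol for the methoxy member and of 13.8 kcal/mol for the methyl member; the gap is 1.9 kcal/mol, and the lower barrier is the methoxy member's.

Between M06-2X/def2-TZVP and ωB97M-V/def2-TZVP the two barriers move by -1.2 kcal/mol (the methoxy member) and -0.9 kcal/mol (the methyl member); with its sign, as the methyl member's barrier less the methoxy member's, the gap reads +1.6 kcal/mol and then +1.9 kcal/mol: a move of 0.3 kcal/mol.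

With 268 pairs of 330 reactions of this class counted, a barrier's move has a median size of 0.7 kcal/mol, a gap's move one of 0.2 kcal/mol, and eight of ten gaps move by no more than 0.5 kcal/mol; where the gap is called at M06-2X/def2-TZVP, in 170 pairs, the order holds at ωB97M-V/def2-TZVP in 159, turns in none and is too close to call in 11; this pair is among those counted.

For a further pair of this class, take the gap at M06-2X/def2-TZVP as the estimate of the gap at ωB97M-V/def2-TZVP, usually to within 0.5 kcal/mol; against a gap's 0.2 kcal/mol, a barrier's own median move is 0.7 kcal/mol: twice as much or more; what is counted is how the change of level carries through a pair, not the error of either level.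

For this pair the gap's move is 0.3 kcal/mol: within the 0.5 kcal/mol of eight in ten; and the order stands: the lower barrier is the methoxy member's at M06-2X/def2-TZVP and at ωB97M-V/def2-TZVP.

How often such an estimate holds was counted on some computed cases of the class; for further cases it may hold less often.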